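I start with the drawing: `N#Cc1cccc([CH2:9]/[CH:3]=[CH:10]\[CH:1]=[CH:11]/[CH:2]=[CH2:6])c1>>N#Cc1cccc(/[CH:9]=[CH:3]/[CH:10]=[CH:1]\[CH:11]=[CH:2]/[CH3:6])c1`. C9 is a methylene carbon. It carries the benzene ring, and the cyano group stands meta to C9 on that ring. C9 also carries H9 and is joined to C3. From C3 runs a chain of three conjugated double bonds, and the chain stops at C6, a methylene end. H9 has to leave C9 and reach C6. So the H9-C9 bond breaks and the H9-C6 bond forms. C9-C3 rises to a double bond. C10-C1 rises to a double bond. C11-C2 rises to a double bond. C3-C10 drops to a single bond. C1-C11 drops to a single bond. C2-C6 drops to a single bond.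

The step drawn here, read from left to right, is a [1,7]-sigmatropic hydrogen shift.

Now I list what is open. How high is the saddle point? Which kind of energy do I quote? Where do I start the count? I fix the convention now: barriers are counted from the reactant at its lowest located minimum; unless something else is named they are given in electronic energy, in the gas phase, at ωB97M-V/def2-TZVP//B3LYP-D3(BJ)/def2-SVP. I commit to the bare number. The calculation finds a barrier of 25.2 kcal/mol in electronic energy above the reactant at its lowest located minimum at ωB97M-V/def2-TZVP//B3LYP-D3(BJ)/def2-SVP in the gas phase.

Next I bring in the vibrations. With zero-point energy included, I have a barrier of 22.5 kcal/mol in electronic energy with zero-point energy above the reactant at its lowest located minimum at ωB97M-V/def2-TZVP//B3LYP-D3(BJ)/def2-SVP in the gas phase.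

I take the next kind. The enthalpy of activation is the difference in heat content between the saddle point and the reactant, with vibrational energy and thermal motion included. Here I write down a barrier of 21.7 kcal/mol in enthalpy above the reactant at its lowest located minimum at ωB97M-V/def2-TZVP//B3LYP-D3(BJ)/def2-SVP in the gas phase.

Now free energy. The harmonic treatment gives a barrier of 25.0 kcal/mol in free energy (harmonic, 1 atm) above the reactant at its lowest located minimum at ωB97M-V/def2-TZVP//B3LYP-D3(BJ)/def2-SVP in the gas phase. With the low modes after Grimme, I note a barrier of 24.0 kcal/mol in free energy (low modes after Grimme, 1 atm) above the reactant at its lowest located minimum at ωB97M-V/def2-TZVP//B3LYP-D3(BJ)/def2-SVP in the gas phase.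

The standard state is the next thing I change. The harmonic treatment now gives a barrier of 25.0 kcal/mol in free energy (harmonic, 1 M) above the reactant at its lowest located minimum at ωB97M-V/def2-TZVP//B3LYP-D3(BJ)/def2-SVP in the gas phase. With the low modes after Grimme, I reach a barrier of 24.0 kcal/mol in free energy (low modes after Grimme, 1 M) above the reactant at its lowest located minimum at ωB97M-V/def2-TZVP//B3LYP-D3(BJ)/def2-SVP in the gas phase.

Now the zero of the count. Every barrier so far starts from the reactant at its lowest located minimum. The path itself begins at a minimum of its own, at its reactant end. I return to electronic energy and count from there, which gives a barrier of 20.0 kcal/mol in electronic energy above the minimum at the reactant end of the path at ωB97M-V/def2-TZVP//B3LYP-D3(BJ)/def2-SVP in the gas phase.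

Where does the step lead? The step has a -4.6 kcal/mol reaction energy in electronic energy between the minima at the two ends of the path at ωB97M-V/def2-TZVP//B3LYP-D3(BJ)/def2-SVP in the gas phase. It also has a -7.4 kcal/mol reaction energy in electronic energy between the minima at the two ends of the path at B3LYP-D3(BJ)/def2-SVP in the gas phase.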